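In the reaction as drawn, `Clc1cccc([N+:9](=[CH2:8])[CH-:3]/[CH:10]=[CH:1]\[CH3:7])c1>>Clc1cccc([N:9]([CH3:8])/[CH:3]=[CH:10]\[CH:1]=[CH2:7])c1`, the reacting carbon C8 is a methylene group double-bonded to the cationic nitrogen N9, and the reacting carbon C7 is a methyl group on the alkene carbon C1. As drawn, from left to right, this step is a [1,6] shift of hydrogen from a methyl group, cis to the dipole on the far carbon of the vinyl group, to the methylene end of a vinyl azomethine ylide, giving an N-methyl-1-aminodiene. The reactant is an azomethine ylide: N9 bears a formal positive charge and its neighbour C3 a formal negative charge. N9 also carries an aryl ring with a chlorine meta to the nitrogen. C3 is a methine carbon joined to C10, and C10 is double-bonded to C1. The six atoms C7, C1, C10, C3, N9 and C8 form an open chain with the two reacting carbons at its ends. The product is a neutral amine with no formal charges, in which N9 bears the methyl carbon C8 and a diene chain ending in the methylene carbon C7. The new bond is H7-C8, and the bond lost is H7-C7, as the hydrogen H7 passes from C7 to C8. C7-C1 rises to a double bond, and C10-C3 rises to a double bond, drawn cis. C1-C10 drops to a single bond, and N9-C8 drops to a single bond. The energies are electronic, in the gas phase; by reaction energy is meant the difference between the reactant and the product, each at its lowest located minimum; the geometries come from B3LYP-D3(BJ)/def2-SVP and stay the same at both levels. The reaction energy of this step is -26.2 kcal/mol at B3LYP-D3(BJ)/def2-SVP, -30.4 kcal/mol at ωB97M-V/def2-TZVP: the reaction energy shifts by -4.2 kcal/mol. Among the 127 steps counted for this class, the median shift is -4.5 kcal/mol, with eight of ten between -5.7 kcal/mol and -3.3 kcal/mol; this step is among those counted and lies inside that span. With a further step of this class in hand, take 4.5 kcal/mol off the value at B3LYP-D3(BJ)/def2-SVP, and the result estimates that step's reaction energy at ωB97M-V/def2-TZVP; 1.2 kcal/mol is the margin (how far that span reaches from its median); the margin is on the shift between the two levels alone, not on how accurate either level is. Worked on this step, -26.2 kcal/mol less 4.5 kcal/mol makes -30.7 kcal/mol; at ωB97M-V/def2-TZVP the calculation gives -30.4 kcal/mol; the difference, 0.3 kcal/mol, is inside the margin; without the median shift the two values lie 4.2 kcal/mol apart.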